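Student: How high is the barrier for putting carbon monoxide into the bond between carbon and nitrogen here, and does the number change with the level of theory?

Tutor: Start with the drawing. In `CO[C:3](=O)[NH:6]O`, C3 carries a methoxy group and a carbonyl oxygen and is bonded to N6, and N6 carries a hydroxyl group and one hydrogen. The other molecule, `[C-:8]#[O+:9]`, has a formal negative charge on C8 and a formal positive charge on O9. Now look at the product, `CO[C:3](=O)[C:8](=[O:9])[NH:6]O`. There C8 is bonded to both C3 and N6, so C8-C3 forms, N6-C8 forms and N6-C3 breaks, all in the same step. C8-O9 is drawn as a triple bond in carbon monoxide and as a double bond in the product.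

The saddle point and the minima on both sides were optimised at B3LYP-D3(BJ)/def2-SVP, and every other level here is a single point on those structures. At the saddle point, C3, N6 and C8 form a ring of three atoms, and C8-O9 lies outside it.

So two questions are open. How high is this saddle point? And what number does each of the other levels give for it?

The level is B3LYP-D3(BJ)/def2-SVP in the gas phase and the energies are given in electronic energy, unless something else is named; a barrier is counted from the separated molecules. The calculation gives this step a 58.1 kcal/mol barrier in electronic energy above the separated molecules at B3LYP-D3(BJ)/def2-SVP in the gas phase.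

Take M06-2X/def2-TZVP next, on those same structures. Here the step comes out with a 67.3 kcal/mol barrier in electronic energy above the separated molecules at M06-2X/def2-TZVP//B3LYP-D3(BJ)/def2-SVP in the gas phase. In electronic energy in the gas phase, the change from B3LYP-D3(BJ)/def2-SVP to M06-2X/def2-TZVP//B3LYP-D3(BJ)/def2-SVP raises the barrier, counted from the separated molecules, by 9.2 kcal/mol.

The remaining single point, on those same structures, yields for this step a 67.0 kcal/mol barrier in electronic energy above the separated molecules at ωB97M-V/def2-TZVP//B3LYP-D3(BJ)/def2-SVP in the gas phase. In electronic energy in the gas phase, the change from B3LYP-D3(BJ)/def2-SVP to ωB97M-V/def2-TZVP//B3LYP-D3(BJ)/def2-SVP raises the barrier, counted from the separated molecules, by 8.8 kcal/mol.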